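`C[Si](C)(C)O[C:9]1=[CH:8][C@H:7](C)[O:6][C:3](=O)[CH2:2]1`

Look at the ring before you look at any energy. It has six members. Which groups sit on or next to the reacting atoms? C9 carries the trimethylsilyloxy group and is double-bonded to C8. C7 carries a methyl group and is bonded to O6. C3 carries the carbonyl oxygen, and C2 is a methylene between C3 and C9. Here is the step as drawn: `C[Si](C)(C)O[C:9]1=[CH:8][C@H:7](C)[O:6][C:3](=O)[CH2:2]1>>C[Si](C)(C)O[C:9](/[CH:8]=[CH:7]/C)=[CH2:2].O=[C:3]=[O:6]`.

The step drawn here, read from left to right, is a retro-hetero-Diels-Alder loss of carbon dioxide from a 3,6-dihydro-2-pyranone to a diene.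

Which bonds must change? C2-C3 breaks and C7-O6 breaks, so the ring opens and carbon dioxide leaves, carrying C3 and O6. C2-C9 rises to a double bond. C8-C7 rises to a double bond. C9-C8 drops to a single bond. O6-C3 rises to a double bond.

Where was the geometry found? The saddle point and the minima on both sides were optimised at B3LYP-D3(BJ)/def2-SVP. Every other level here is a single point on those geometries: M06-2X/6-31G(d), M06-2X/def2-TZVP and PBE0-D3(BJ)/def2-SVP. Now you can put the open questions. What does each of these levels do to the barrier? How high is the barrier at each one? And what separates the two sides of the step?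

You need one convention for the numbers: unless something else is named, an energy here is an electronic energy at B3LYP-D3(BJ)/def2-SVP in the gas phase and a barrier is counted from the reactant at its lowest located minimum.

Start with M06-2X/6-31G(d). In the calculation, with B3LYP-D3(BJ)/def2-SVP as the reference, M06-2X/6-31G(d)//B3LYP-D3(BJ)/def2-SVP gives a barrier, counted from the reactant at its lowest located minimum, that is 9.7 kcal/mol higher, in electronic energy in the gas phase.

Now keep that functional and change the basis set, and you have M06-2X/def2-TZVP. Computed with that basis set, with B3LYP-D3(BJ)/def2-SVP as the reference, M06-2X/def2-TZVP//B3LYP-D3(BJ)/def2-SVP gives a barrier, counted from the reactant at its lowest located minimum, that is 8.1 kcal/mol higher, in electronic energy in the gas phase.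

The remaining level, PBE0-D3(BJ)/def2-SVP, keeps the basis set of the geometry's own level and has another functional. As computed, with B3LYP-D3(BJ)/def2-SVP as the reference, PBE0-D3(BJ)/def2-SVP//B3LYP-D3(BJ)/def2-SVP gives a barrier, counted from the reactant at its lowest located minimum, that is 4.4 kcal/mol higher, in electronic energy in the gas phase.

So how high is the barrier itself? On the geometries optimised at B3LYP-D3(BJ)/def2-SVP, the saddle point's and those of the minima on both sides, the barrier in electronic energy above the reactant at its lowest located minimum in the gas phase comes to 24.4 kcal/mol at B3LYP-D3(BJ)/def2-SVP, 34.1 kcal/mol at M06-2X/6-31G(d), 32.5 kcal/mol at M06-2X/def2-TZVP and 28.8 kcal/mol at PBE0-D3(BJ)/def2-SVP.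

Now the two ends of the step: the reactant on one side, the diene and carbon dioxide on the other. What separates them? The calculation gives a reaction energy that comes to 2.3 kcal/mol between the separate, relaxed molecules of the two sides, in electronic energy at B3LYP-D3(BJ)/def2-SVP in the gas phase. Next comes a reaction energy that comes to 7.8 kcal/mol between the separate, relaxed molecules of the two sides, in electronic energy at M06-2X/6-31G(d)//B3LYP-D3(BJ)/def2-SVP in the gas phase. Then you have a reaction energy that comes to 1.6 kcal/mol between the separate, relaxed molecules of the two sides, in electronic energy at M06-2X/def2-TZVP//B3LYP-D3(BJ)/def2-SVP in the gas phase. The remaining value is a reaction energy that comes to 9.1 kcal/mol between the separate, relaxed molecules of the two sides, in electronic energy at PBE0-D3(BJ)/def2-SVP//B3LYP-D3(BJ)/def2-SVP in the gas phase.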